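`O=[N+]([O-])c1cccc([C@H:4]2[CH:6]=[CH:3][CH2:1][S@@:2](=O)[O:9]2)c1>>O=[N+]([O-])c1cccc(/[CH:4]=[CH:6]/[CH:3]=[CH2:1])c1.O=[S:2]=[O:9]`

`CC[C@@H:4]1[CH:6]=[CH:3][CH2:1][S@:2](=O)[O:9]1>>CC/[CH:4]=[CH:6]/[CH:3]=[CH2:1].O=[S:2]=[O:9]`

One class holds both reactions shown: taken from left to right as drawn, either one is a retro-hetero-Diels-Alder loss of sulfur dioxide from a sultine to a diene.

Both reactions share one core. On the left-hand side of each stands a single six-membered ring, running C4, C6, C3, C1, S2, O9 and back to C4, with a double bond between C6 and C3 and one further oxygen double-bonded to S2 outside the ring. On the right-hand side of each stand two separate molecules: an open-chain diene made of C4, C6, C3 and C1, and sulfur dioxide, made of S2, O9 and that further oxygen.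

The changes are the same in both members. C1-S2 breaks and C4-O9 breaks, and with them the ring is gone. No two atoms are joined on the right that were apart on the left. C1-C3 rises to a double bond, C4-C6 rises to a double bond, and O9-S2 rises to a double bond. C3-C6 drops to a single bond. The new C4-C6 double bond is drawn trans.

The one group changed stands on C4: a 3-nitrophenyl group in the 3-nitrophenyl member, an ethyl group in the ethyl member. On the left-hand side it sits on an atom of the breaking bond C4-O9. On the right-hand side it sits on the same atom, now one end of the diene, directly on the C4-C6 double bond. C1, the other end of the diene, is a methylene end and is further off from the group. Within the 3-nitrophenyl group, the nitro group stands further off again, meta on the benzene ring to the carbon bonded to C4.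

The same structures, those optimised at B3LYP-D3(BJ)/def2-SVP, are used at both levels; the four reaction energies are electronic energies, computed for the gas phase; a difference of 1.0 kcal/mol or less is too close to call; above that, the lower reaction energy is the more negative or less positive one; right-hand side less left-hand side, taken between the separate, relaxed molecules of the two sides: that is either member's reaction energy.

At M06-2X/def2-TZVP the reaction energy of the 3-nitrophenyl member is 6.5 kcal/mol and that of the ethyl member 11.6 kcal/mol; the two differ by 5.1 kcal/mol, with the 3-nitrophenyl member the lower.

For the reaction energy at ωB97M-V/def2-TZVP the calculation returns 5.5 kcal/mol for the 3-nitrophenyl member and 9.7 kcal/mol for the ethyl member; the difference comes to 4.2 kcal/mol, and the lower value belongs to the 3-nitrophenyl member.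

Subtracting the 3-nitrophenyl member's reaction energy from the ethyl member's gives the energy of a formal exchange: the ethyl member's reaction forwards, the 3-nitrophenyl member's backwards.

The shifts from M06-2X/def2-TZVP to ωB97M-V/def2-TZVP are -1.0 kcal/mol (the 3-nitrophenyl member) and -1.9 kcal/mol (the ethyl member); the difference was +5.1 kcal/mol and becomes +4.2 kcal/mol: a change of 0.9 kcal/mol.

Within the class (306 counted pairs from 266 reactions), this change of level shifts a reaction energy by 1.9 kcal/mol and the difference within a pair by 0.2 kcal/mol, median sizes; in eight pairs out of ten the difference changes by at most 0.7 kcal/mol; 133 pairs can be ranked at M06-2X/def2-TZVP, and at ωB97M-V/def2-TZVP the ranking is unchanged in 118, reversed in none and lost, as too close, in 15; this pair is one of the pairs counted for the class.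

If a further pair from the class is to be judged, the difference at M06-2X/def2-TZVP serves as the estimate at ωB97M-V/def2-TZVP, to within 0.7 kcal/mol eight times out of ten; the lower member stays the lower in 118 of 133 pairs that can be ranked; single reaction energies are shifted at least twice as much, 1.9 kcal/mol against 0.2 kcal/mol in the median; the counts compare one setting with the other and give no verdict on either level.

The rule, applied to this pair, misses by 0.9 kcal/mol, outside the 0.7 kcal/mol allowed; the ranking is the same both times: the 3-nitrophenyl member lies lower at M06-2X/def2-TZVP and at ωB97M-V/def2-TZVP.

How often such an estimate holds was counted on some computed cases of the class; for further cases it may hold less often.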